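How high is the barrier in `c1cccc(c1OC)N1CCN(CCCC[N:2]([C@@H]2C[C@H]3CC[C@@H]2C3)CCC[CH2:7][Br:8])CC1>>[CH2:7]1[N+:2]([C@H]2[C@@H]3CC[C@H](C2)C3)(CCCCN2CCN(CC2)c2c(cccc2)OC)CCC1.[Br-:8]`, and what do the two changing bonds look like at the transition state?

Seeing only these structures, the forecaster thought of the charges: a neutral molecule should give a cation and an anion. It reasoned that charge must separate in the gas phase, and it expected only the attraction between the developing ammonium centre and the departing bromide to stabilise that separation. It argued that this should push the barrier up in the gas phase.

Look at the drawing with me. The drawing shows a displacement of bromide by an amine of the same chain, which closes a ring. N2 carries three groups: the bicyclic group, a butyl chain ending in the piperazine ring, and a four-carbon chain. That last chain ends at C7, which bears Br8. N2-C7 forms and C7-Br8 breaks. The product carries a new five-membered ring and a positive charge on nitrogen, beside a bromide ion.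

The forecaster reasoned that several features should ease the step. N2 was thought to be a fairly basic amine. Its alkyl groups should help carry positive charge, and C7 should be open to attack as an unhindered primary carbon. The forecaster argued that the bicyclic group and the long piperazinyl butyl chain should work the other way as N2 becomes quaternary. The forecaster expected the carbon-bromine bond to be stretched well beyond its normal length, since bromide would need substantial charge to leave. It expected the forming N2-C7 bond to be longer than a finished ammonium bond, with the ring and the groups around N2 keeping it somewhat long. It concluded with one figure for the barrier and one for each of these lengths.

Now the calculation. The geometries and energies were obtained with a neural network potential named OrbMol v2. Values are gas-phase electronic energy, counted from the minimum on the reactant side. This ring closure carries a barrier of 23.2 kcal/mol, and the blind forecast of 25.0 kcal/mol for the barrier proved 1.8 kcal/mol too high. The step comes with a reaction energy that comes to -4.2 kcal/mol from start to end of the path, where the products stay together as an ion pair. The barrier rests on a single starting conformer.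

Now the transition state itself. Wiberg bond orders were taken from GFN2-xTB. Take the breaking bond. In the reactant we have C7-Br8 of length 1.95 Å at the path's start. The saddle point shows C7-Br8 of length 2.48 Å at the saddle point, and the guess of 2.55 Å for C7-Br8 proved 0.07 Å too long. Alongside that stand a bond order of 0.57 for C7-Br8 and a bond order of 0.31 for N2-C7.

Last comes the forming bond. On the product side there is N2-C7 measuring 1.51 Å at the end of the path. For the transition state the computation shows N2-C7 of length 2.08 Å in the transition structure, and the guess of 2.12 Å for N2-C7 lay 0.04 Å too long. The potential was built to copy ωB97M-V in def2-TZVPD.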